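Which bonds have to be made and broken in `COc1cccc([C@@:5]2(C)[CH:8]=[CH:2][O:7]2)c1>>COc1cccc(/[C:5](C)=[CH:8]/[CH:2]=[O:7])c1`? Go round the four-membered ring of the reactant, which holds C5, C8, C2 and O7. O7-C5 breaks, and that is the one bond lost outright. What about the other three ring bonds? No pair of atoms is newly joined here, and what changes at those three is their order. O7-C2 rises to a double bond, C8-C5 rises to a double bond, and C2-C8 drops to a single bond.

Now do the book-keeping atom by atom, so that you can check the drawing for yourself. C5 starts with four single bonds, to the methyl group, the aryl ring, C8 and O7; it ends with its methyl group, its aryl ring and a double bond to C8. C8 keeps its hydrogen and changes the partner of its double bond, from C2 in the reactant to C5 in the product. C2 keeps its hydrogen too and ends as the carbon of an aldehyde group. O7 starts bonded to two carbons and ends bonded to C2 alone.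

What do you have at the end? An open chain, with C5, C8, C2 and O7 in a row: an unsaturated aldehyde, whose one remaining ring is the benzene ring. The methyl group and the methoxy group, which stands meta to C5 on the benzene ring, come through untouched. C5 is a stereocentre in the reactant and stops being one in the product, where the C8-C5 double bond is drawn with the aryl ring and C2 on opposite sides.

How high is the pass between these two structures? Each number in a solvent rests on single points at the gas-phase geometries, in electronic energy at B3LYP-D3(BJ)/def2-SVP, and is set against the gas phase; the barrier is counted from the minimum at the reactant end of the path; up to 0.5 kcal/mol counts as about the same. In the calculation, this ring opening has a barrier of 19.6 kcal/mol in the gas phase. Acetonitrile lowers the barrier by 2.4 kcal/mol in the conductor-like model and lowers it by 2.0 kcal/mol in SMD. Toluene lowers the barrier by 1.2 kcal/mol in the conductor-like model and lowers it by 1.2 kcal/mol in SMD. Of the two solvents in the conductor-like model, acetonitrile gives the lower barrier, by 1.2 kcal/mol. The charges are IAO charges. The labelled atoms are C5, C8, C2 and O7 as drawn, where O7-C5 breaks, O7-C2 rises to a double bond, C8-C5 rises to a double bond and C2-C8 drops to a single bond. The labelled atoms bear 0.24 e more charge, whatever its sign, at the transition state than at the reactant end of the path. Take 100 steps computed alike whose labelled atoms bear over 0.10 e more charge, signs aside, at the transition state: acetonitrile in the conductor-like model lowers the barrier in 64 of them, leaves it about the same in 20 and raises it in 16; this step is among the 64 with the lower barrier; in SMD acetonitrile lowers this step's barrier.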